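How high is the barrier for `N#Cc1ccc(-c2cc[c:8](-[c:4]3[n:2][o:1][c:5](=O)[o:9]3)cn2)cc1>>N#Cc1ccc(-c2cc[c:8]([N:2]=[C:4]=[O:9])cn2)cc1.O=[C:5]=[O:1]`, and what does its transition state look like?

On seeing these structures the forecaster thought that the nitrogen-oxygen bond N2-O1 would be the weakest link in the ring. The step drawn here, read from left to right, is a loss of carbon dioxide from a dioxazolone to an isocyanate (the Lossen type).

Before we go on with that reasoning, let us read the drawing slowly. On the left, a five-membered ring hangs on a pyridine, and the pyridine also carries a cyanophenyl group. C8 is the pyridine carbon joined to C4. The ring runs through C4, N2, O1, C5 and O9, and C5 also carries a carbonyl oxygen. On the right, C8 is joined to N2, and the chain N2, C4, O9 makes up the isocyanate. C5 leaves with O1 and its carbonyl oxygen as carbon dioxide. So one bond forms, C8-N2, and three break: C8-C4, N2-O1 and C5-O9.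

Now back to the forecaster. The forecaster pictured the aryl group beginning a bridging shift from C4 to N2 while N2-O1 stretched. The migrating bond C8-C4 should still be largely intact at the transition state. C5-O9 should be stretched more noticeably, but it should remain unbroken. The forecaster judged this ring to be robust, and it expected the electron-poor pyridyl group to be a reluctant migrating group. The forecaster reasoned that release of a very stable gas would make the step strongly exergonic, and that the transition state should lie on the early side.

Now we can turn to the energies. Unless something else is named, an energy here is a free energy (harmonic, 1 M) at ωB97X-D/def2-SVP on geometries from B3LYP-D3(BJ)/def2-SVP in the gas phase, and a barrier is counted from the reactant at its lowest located minimum. For the overall step the calculation finds a reaction energy of -53.0 kcal/mol in free energy (harmonic, 1 M) between the separate, relaxed molecules of the two sides at ωB97X-D/def2-SVP//B3LYP-D3(BJ)/def2-SVP in the gas phase. The climb comes next, and here several methods can be set side by side. On the geometries optimised at B3LYP-D3(BJ)/def2-SVP, the saddle point's and those of the minima on both sides, the barrier in free energy (harmonic, 1 M) above the reactant at its lowest located minimum in the gas phase comes to 37.8 kcal/mol at B3LYP-D3(BJ)/def2-SVP, 42.6 kcal/mol at M06-2X/6-311+G(d,p), 42.7 kcal/mol at PBE0-D3(BJ)/def2-TZVP, 41.4 kcal/mol at ωB97X-D/def2-TZVP and 44.8 kcal/mol at ωB97X-D/def2-SVP. The blind forecast of 34.0 kcal/mol for the barrier in free energy (harmonic, 1 M) above the reactant at its lowest located minimum at ωB97X-D/def2-SVP//B3LYP-D3(BJ)/def2-SVP in the gas phase came out 10.8 kcal/mol too low. A continuum medium is worth trying as well. Going from the gas phase to the SMD (solvation model based on density) continuum model of acetonitrile at B3LYP-D3(BJ)/def2-SVP, in electronic energy, moves the barrier, counted from the reactant at its lowest located minimum, by 0.2 kcal/mol, which counts as about the same.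

Let us go to the geometry, taking one bond at a time. The link between the pyridine and the ring has C8-C4 measuring 1.45 Å at the reactant end of the path, and then C8-C4 measuring 1.52 Å at the transition state. The forecast of 1.62 Å for C8-C4 came out 0.10 Å too long, which counts as a hit. The carbon-oxygen bond in the ring has C5-O9 measuring 1.39 Å at the reactant end of the path, and then C5-O9 measuring 2.15 Å at the transition state. The forecast of 1.75 Å for C5-O9 came out 0.40 Å too short. The nitrogen-oxygen bond has N2-O1 measuring 1.40 Å at the reactant end of the path, and then N2-O1 measuring 1.92 Å at the transition state. The new bond stands at C8-N2 measuring 2.15 Å, and then at C8-N2 measuring 1.38 Å at the product end of the path.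

The saddle point itself has a single imaginary frequency of 407i cm-1. In that motion, N2-O1 makes up 44% of the stretching of the four forming and breaking bonds in the imaginary mode, and C5-O9 makes up 36% of the stretching of the four forming and breaking bonds in the imaginary mode. The path has a single stage.

One question remains: how far has each bond come? By bond order is meant the Wiberg bond order in the IAO basis, by charge the IAO charge, at B3LYP-D3(BJ)/def2-SVP. The bond order of C5-O9 at the transition state, 0.19, is smaller than that of N2-O1, 0.36, and the bond order of C8-C4 at the transition state, 0.85, is larger than that of N2-O1, 0.36. Elsewhere in the ring the transition state has C4-O9 with a bond order of 1.51 at the transition state and O1-C5 with a bond order of 1.67. C8-N2 stands at 14% of its change in bond order, and C8-C4 stands at 20% of its change in bond order. N2-O1 stands at 64% of its change in bond order, and C5-O9 stands at 81% of its change in bond order. On average the four forming and breaking bonds stand at 45% of their change in bond order. The blind forecast that the transition state would be early does not hold: the saddle point is central.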